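The question is which bonds change in this step, between which atoms, and what sits at those atoms. The reactant `CCOc1ccccc1-[c:1]1[n:4][n:9][n:5](C)[n:3]1` carries two substituents on its ring: C1 bears an ethoxyphenyl group, with the ethoxy group ortho to the bond to C1, and N5 bears a methyl group. The products are `CCOc1ccccc1[C:1]#[N+:3][N-:5]C` and `[N:4]#[N:9]`. As drawn, from left to right, this step is a loss of dinitrogen from a 2-substituted tetrazole to a nitrile imine. The ring of the reactant has five members, one carbon and four nitrogens, linked in the order C1, N4, N9, N5, N3 and back to C1. N3, N4 and N9 carry no substituent. Two ring bonds break: C1-N4 and N5-N9. N4 and N9 are neighbours in the ring, and they depart as dinitrogen, with N9-N4 drawn as a triple bond. The other three ring atoms make up an open chain in the second product. C1 is the carbon end of that chain, and C1-N3 is drawn there as a triple bond. N3, in the middle of the chain, carries a formal positive charge, and N5, at its far end, carries a formal negative charge. These two formal charges sit on neighbouring atoms, and the molecule as a whole is neutral, as the reactant is. The barriers told here are electronic energies, all at B3LYP-D3(BJ)/def2-SVP; a barrier is counted from the reactant at its lowest located minimum; the structures are the gas-phase ones throughout, and a solvent model is laid on them in single-point calculations. This step's barrier stands at 42.7 kcal/mol in the gas phase and at 44.5 kcal/mol in a conductor-like polarizable continuum model of toluene; the shift with the change of medium is +1.8 kcal/mol. Across the 274 steps counted in this class, the median of the shifts is +1.7 kcal/mol, and +0.6 kcal/mol to +2.0 kcal/mol is the span of eight in ten; this step, itself counted, lies within that span. For a further step that belongs to this class, add 1.7 kcal/mol to the value in the gas phase, and the result estimates that step's barrier in the conductor-like model of toluene; the margin on that is 1.1 kcal/mol, the span's greatest distance from the median; the margin is as wide as the shift scatters in the class and says nothing of a model's accuracy; the margin of this class is larger than half of its median shift (1.1 kcal/mol against 1.7 kcal/mol): in eight of ten counted steps the barrier shifts the same way, by +0.6 kcal/mol at one end and +2.0 kcal/mol at the other. With this step's own numbers the rule reads 42.7 kcal/mol plus 1.7 kcal/mol, or 44.4 kcal/mol, and the calculation in the conductor-like model of toluene has 44.5 kcal/mol; the gap, 0.1 kcal/mol, lies inside the margin; had nothing been added, 1.8 kcal/mol would lie between the two.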